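Take the structures as drawn: `c1c2[c:9](nccc2cc(c1)-c1cccc(CN2CC[C@H](N)C2)c1)[O-:5].C[CH2:4][Br:6]>>c12[c:9]([O:5][CH2:4]C)nccc1cc(cc2)-c1cccc(c1)CN1CC[C@@H](C1)N.[Br-:6]`. O5 bears the negative charge and sits on C9, a ring carbon bonded to the ring nitrogen. C4 is a methylene carbon that carries a methyl group and Br6. What has to change? O5-C4 forms and C4-Br6 breaks. What happens here is a substitution of halide by an aryloxide.

How high should the barrier be? The forecaster reasoned that the charge on O5 would be spread over the ring nitrogen and the ring system. That should leave the oxygen only moderately nucleophilic and the barrier higher than a small alkoxide would face. Bromide should lower it as a good leaving group, while the methyl group on C4 should raise it. The forecaster judged that the remote amine groups would change it little.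

And the geometry? The forecaster expected a transition state somewhat early to central, given a good leaving group and a downhill step. A delocalised nucleophile should shift it a little later than a hard alkoxide would. C4-Br6 should be stretched there, and O5-C4 should be long.

How far apart are these atoms at the saddle point? The optimised structure shows 2.05 Å for O5-C4 and 2.47 Å for C4-Br6 in the transition state. On O5-C4: the guess of 2.01 Å for O5-C4 was 0.04 Å too short. The guess of 2.39 Å for C4-Br6 came out 0.08 Å too short. For comparison, the calculation places C4-Br6 at 1.98 Å at the reactant end and O5-C4 at 1.46 Å at the path's product end.

What do distances leave open? They give no measure of the bonding between the atoms. GFN2-xTB gave charges and Wiberg bond orders. The saddle point has a bond order of 0.31 for O5-C4 at the transition state and a bond order of 0.51 for C4-Br6. The bond from O5 into the ring, C9-O5, has a bond order of 1.40 for C9-O5.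

Which partner gives electrons? The substrate has given up charge at the transition state, and the bromoethane has taken up charge at the saddle point.

The height of the barrier is the last thing to establish. Behind the coordinates and energies stands a neural network potential, OrbMol v2. The scale is gas-phase electronic energy, from the two partners' complex, save where noted. The calculation shows a barrier of 15.0 kcal/mol. The blind forecast of 16.0 kcal/mol for the barrier lay 1.0 kcal/mol too high. A single starting conformer lies behind the barrier. The potential was fitted to ωB97M-V/def2-TZVPD.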